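`[BH3-:6][NH3+:8].Fc1cccc([CH:5]=[O:3])c1>>[BH2:6][NH2:8].Fc1cccc([CH2:5][OH:3])c1`

`[BH3-:6][NH3+:8].FC(F)[CH:5]=[O:3]>>[BH2:6][NH2:8].FC(F)[CH2:5][OH:3]`

The pair shown is made of two reactions of a single class: from left to right as drawn, a transfer of two hydrogens from an amine borane to a carbonyl group each time.

The 3-fluorophenyl member and the difluoromethyl member have the same amine borane on the left-hand side, with boron B6 bonded to nitrogen N8, and the same boron-nitrogen molecule `[BH2:6][NH2:8]` on the right-hand side. The other molecule on the left-hand side of each reaction is an aldehyde, with carbon C5 double-bonded to oxygen O3. The other molecule on the right-hand side is the primary alcohol with the same carbon skeleton. Two bonds are new on the right-hand side: H6-C5 and H8-O3. Two bonds are gone: H8-N8 and B6-H6. C5-O3 drops to a single bond. B6 and N8 each hold two hydrogens on the right-hand side and three on the left-hand side, and the formal charges drawn on them on the left-hand side are absent on the right-hand side.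

The one group changed is the group on C5, an atom whose bonds change, and it stands directly on C5 on both sides. In the 3-fluorophenyl member a ring carbon is bonded to C5, and the fluorine stands meta to that carbon. In the difluoromethyl member the carbon bonded to C5 holds both fluorines and one hydrogen.

The same structures, those optimised in the gas phase, are used in both media; for both members the reaction energy is taken between the separate, relaxed molecules of the two sides, right-hand side less left-hand side; lower means more negative or less positive, and a lower member is named only where the two differ by more than 1.0 kcal/mol; the four reaction energies are electronic energies, computed at B3LYP-D3(BJ)/def2-SVP. In the gas phase the 3-fluorophenyl member shows a reaction energy of -18.4 kcal/mol, the difluoromethyl member one of -30.5 kcal/mol; the two differ by 12.1 kcal/mol, with the difluoromethyl member the lower. In a conductor-like polarizable continuum model of acetonitrile the reaction energy of the 3-fluorophenyl member is -8.0 kcal/mol and that of the difluoromethyl member -20.7 kcal/mol; the difluoromethyl member's reaction energy is the lower of the two, by 12.7 kcal/mol. Subtracting the 3-fluorophenyl member's reaction energy from the difluoromethyl member's gives the energy of a formal exchange: the difluoromethyl member's reaction forwards, the 3-fluorophenyl member's backwards. On going from the gas phase to the conductor-like model of acetonitrile the reaction energy of the 3-fluorophenyl member shifts by +10.4 kcal/mol, the one of the difluoromethyl member by +9.8 kcal/mol; the difference between the two changes by 0.6 kcal/mol, from -12.1 kcal/mol to -12.7 kcal/mol. In this class, where 271 pairs of 249 reactions are counted, a reaction energy shifts by 10.4 kcal/mol in the median, a difference by 0.6 kcal/mol (sizes only); eight in ten differences change by 1.3 kcal/mol at most; 198 pairs can be ranked in the gas phase, and in the conductor-like model of acetonitrile the ranking is unchanged in 183, reversed in 1 and lost, as too close, in 14; this pair is part of that count. On a further pair from this class, the difference in the conductor-like model of acetonitrile can be put equal to the one in the gas phase, a rule that is off by 1.3 kcal/mol or less eight times out of ten; the ranking is kept in 183 of 198 ranked pairs; the 0.6 kcal/mol of a difference compares with 10.4 kcal/mol for a reaction energy on its own: at least double; the counts compare one setting with the other and give no verdict on the continuum model. This pair: a change of 0.6 kcal/mol in the difference, within the 1.3 kcal/mol that covers eight pairs in ten; the ranking is the same both times: the difluoromethyl member lies lower in the gas phase and in the conductor-like model of acetonitrile.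

How often such an estimate holds was counted on some computed cases of the class; for further cases it may hold less often.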